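Bonds to make and break in `FC(F)(F)c1cccc([C:5]([CH:3]=[C:2]=[O:7])=[O:4])c1.CO[C:6]#[CH:9]>>CO[c:6]1[o:4][c:5](-c2cccc(C(F)(F)F)c2)[cH:3][c:2](=[O:7])[cH:9]1`, by label: O4-C6 and C2-C9 are the two that form, and none breaks as drawn, so everything else is a change of bond order inside the old skeletons. As drawn, from left to right, this step is a [4+2] cycloaddition of an alpha-oxoketene with an alkyne to a 4H-pyran-4-one.

Note on the ketene: its chain runs from the aryl ring to C5, which carries O4 as a ketone oxygen, then to C3, which bears one hydrogen, then to C2, the ketene carbon, with O7 double-bonded to it. The aryl ring carries a trifluoromethyl group meta to C5, and no bond of that ring is on the list of changes.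

The alkyne is short: C6 bears a methoxy group through its oxygen, C9 bears one hydrogen, and a triple bond joins the two carbons. The two ends differ, so the pairing matters: the methoxy end, C6, takes O4, and the hydrogen end, C9, takes C2.

Now the bond orders as drawn. C6-C9 goes from a triple to a double bond. On the ketene side, C3-C2 drops to a single bond, C5-C3 rises to a double bond, and O4-C5 drops to a single bond. O4 ends up bound to C5 and C6, while C2 still bears O7, drawn as a carbonyl oxygen in the product.

What is new in the product is a six-membered ring with one oxygen in it, four of its atoms from the ketene and two from the alkyne. No species here carries a formal charge as drawn.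

The geometries come from B3LYP-D3(BJ)/def2-SVP; the barriers, electronic energies in the gas phase, count from the separated molecules. From B3LYP-D3(BJ)/def2-SVP to B3LYP-D3(BJ)/def2-TZVP this step's barrier goes from 2.5 kcal/mol to 5.4 kcal/mol: by +2.9 kcal/mol. In its class, 127 steps computed alike, the same change comes to +3.4 kcal/mol in the median and to between +2.9 kcal/mol and +4.1 kcal/mol in eight of ten: this step lies at the lower edge of that span. Add the class's median to a barrier at B3LYP-D3(BJ)/def2-SVP: in eight of ten or more of these steps the sum lay within 0.7 kcal/mol of the barrier at B3LYP-D3(BJ)/def2-TZVP; on a next step of the class allow for as much. This step's own sum, 5.9 kcal/mol, misses its barrier at B3LYP-D3(BJ)/def2-TZVP by 0.5 kcal/mol: within the allowance; taken as it is, the barrier at B3LYP-D3(BJ)/def2-SVP misses that at B3LYP-D3(BJ)/def2-TZVP by 2.9 kcal/mol; this step is one of the 127 steps counted.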